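`CC(C)(C)[CH:3]=[N+:8]=[N-:5].FC(F)(F)[C:1]#[CH:6]`

Start with the carbons that have to react. C3, the carbon end of the diazo compound `CC(C)(C)[CH:3]=[N+:8]=[N-:5]`, carries a tert-butyl group and one hydrogen. C1, one carbon of the alkyne `FC(F)(F)[C:1]#[CH:6]`, carries a trifluoromethyl group, and its neighbour C6 carries one hydrogen. N8, the middle nitrogen, and N5, the end nitrogen, carry no group at all.

The whole step as drawn is `CC(C)(C)[CH:3]=[N+:8]=[N-:5].FC(F)(F)[C:1]#[CH:6]>>CC(C)(C)[C@@H:3]1[N:8]=[N:5][CH:6]=[C:1]1C(F)(F)F`. The step drawn here, read from left to right, is a 1,3-dipolar cycloaddition of a diazo compound to an alkyne.

On the diazo side the chain of atoms runs C3, N8, N5, with a formal plus charge on N8 and a formal minus charge on N5. The two ends of that chain, C3 and N5, are the atoms that join the alkyne. On the alkyne side the two atoms in play are C1 and C6, joined by a triple bond. Two bonds form: C3-C1 and N5-C6. C3 bonds to the alkyne carbon with the trifluoromethyl group, and N5 bonds to the alkyne carbon with the hydrogen. No bond breaks. C3-N8 drops to a single bond, and C1-C6 drops to a double bond. N8-N5 is drawn as a double bond on both sides of the arrow, and the formal charges on N8 and N5 are gone in the product.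

At the saddle point the reacting atoms C3, N8, N5, C6 and C1 form a ring of five atoms.

The product is a ring of three carbons and two nitrogens, and going round it one meets C3, N8, N5, C6 and C1. C3 is now the one ring atom without a double bond, and its four neighbours are a hydrogen, the tert-butyl group, N8 and C1. The tert-butyl group and the trifluoromethyl group end up on neighbouring ring atoms, C3 and C1, joined by the new bond. The hydrogen stays on C6, which is doubly bonded to C1.

Counted from the complex of the two partners, the energies are electronic, at B3LYP-D3(BJ)/def2-SVP in the gas phase; how far a bond has come is measured by the share made of its change in Wiberg bond order from end to end of the path. 11.2 kcal/mol up to the saddle point, -55.4 kcal/mol from end to end of the path. The saddle point has C3-C1 at 2.33 Å (bond order 0.27) and N5-C6 at 2.29 Å (bond order 0.26). The 233 steps of its class, computed alike, have a median of 27% for how far the two forming bonds have come at the saddle point, and eight of ten lie between 23% and 30%; here it is 25% on the mean: this step lies inside that span. Up to a reaction energy of -44.0 kcal/mol, their median, these steps make up the more downhill half, with saddle points at a median of 25%; the other half at 28%: in this class the bonds have come less far at the saddle points of the more downhill steps; this step is of the more downhill half. Three classes, computed alike and ordered by their median reaction energies, each with that median and, behind it, the median of how far the bonds have come at its saddle points: this step's own class, 233 steps: -44.0 kcal/mol, 27%; 195 steps of the kind a rearrangement of an isocyanide to a nitrile: -19.3 kcal/mol, 61%; 71 steps of the kind a 1,3-dipolar cycloaddition of nitrous oxide to an alkene: +0.9 kcal/mol, 42%. In this step's class the bonds have come within 4 points of the class's median in eight of ten or more of the steps: so much to allow for on a next step of the class; less far the more downhill that next step is. At the more reliable ωB97M-V/def2-TZVP the median reaction energy for the 1,3-dipolar cycloaddition of nitrous oxide to an alkene would be about -5 kcal/mol in place of +0.9 kcal/mol, so over half of the steps counted for it are downhill, not uphill.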